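What changes between the reacting atoms in `FC(F)(F)[C:4]#[N+:7][O-:9].CO[C@@H](C)[CH:8]=[O:1]>>CO[C@@H](C)[C@H:8]1[O:9][N:7]=[C:4](C(F)(F)F)[O:1]1`, and how high is the barrier of this step?

In `[O-:9][N+:7]#[C:4]C(F)(F)F` the reacting carbon C4 carries the trifluoromethyl group and is drawn with a triple bond to N7. N7 bears a formal positive charge and is bonded to O9, which bears a formal negative charge. In `CO[C@@H](C)[CH:8]=[O:1]` the reacting carbon C8 is an aldehyde carbon: it carries one hydrogen, is doubly bonded to O1, and stands next to a stereocentre that bears a methoxy group, a methyl group and a hydrogen. None of the bonds at that stereocentre changes.

As drawn, from left to right, this step is a 1,3-dipolar cycloaddition of a nitrile oxide to a carbonyl group.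

The three-atom unit is C4, N7 and O9, with C4 and O9 as its ends; the two-atom unit is C8 and O1. Two bonds form. C4-O1 joins the nitrile carbon to the carbonyl oxygen, and O9-C8 joins the oxide oxygen to the carbonyl carbon. C4-N7 drops to a double bond, and O1-C8 drops to a single bond. The formal charges on N7 and O9 are absent from the drawn product. At the saddle point the reacting atoms form a ring of five atoms.

The drawn product holds a new five-membered ring of two oxygens, one nitrogen and two carbons. The trifluoromethyl group now stands on the ring carbon C4, between O1 and N7. C8 bears a hydrogen, the side chain with the methoxy group, and both ring oxygens; it is drawn as a second stereocentre.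

B3LYP-D3(BJ)/def2-SVP, gas phase, for energies, geometries and harmonic frequencies alike; in this class two molecules meet at the saddle point, and both barriers count from the separated molecules. Vibrations keep half a quantum each even at absolute zero: the zero-point energy; its change on the way to the saddle point goes into the barrier. In electronic energy 11.2 kcal/mol, with zero-point energy 12.0 kcal/mol: this reaction's correction comes to +0.8 kcal/mol. 47 reactions of the class are counted: their median correction is +1.0 kcal/mol, and four of five run from +0.7 kcal/mol to +1.7 kcal/mol. Among these reactions a correction of +1.0 kcal/mol brought the electronic barrier to the one with zero-point energy, within a margin of 0.7 kcal/mol, in at least four cases in five. 11.2 kcal/mol plus 1.0 kcal/mol makes 12.2 kcal/mol; computed: 12.0 kcal/mol; the gap, 0.2 kcal/mol, lies inside the margin.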